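`C[Si-:2](C)[S@H+:9]C1(c2ccccc2Cl)CC1`

The bonds that have to be made and broken are Si2-H9, which forms, and S9-H9, which breaks, in the step `C[Si-:2](C)[S@H+:9]C1(c2ccccc2Cl)CC1>>C[SiH:2](C)[S:9]C1(c2ccccc2Cl)CC1`. As drawn, from left to right, this step is a shift of a hydrogen from sulfur to silicon in the Lewis adduct of a silylene with a single thiol molecule, the second half of the insertion into the S-H bond, computed in the gas phase.

On the left, Si2 carries two methyl groups, a formal negative charge and a bond to S9. S9 carries a formal positive charge, the hydrogen H9 and a bond to a ring carbon. That carbon belongs to a three-membered ring and also carries a phenyl ring with a chlorine atom ortho to the link. On the right, the former H9 is bonded to Si2, the S9-H9 bond is lost, and Si2 and S9 are both drawn neutral. Silicon and sulfur are joined on both sides of the arrow, so the hydrogen passes between two atoms that stay bonded to each other. In the reactant this hydrogen is the one hydrogen on sulfur, and silicon bears none; in the product silicon bears it and sulfur bears none. The two methyl groups, the three-membered ring and the chlorophenyl group are drawn alike on both sides.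

The drawing leaves open how the energy and the bond lengths run along the path. For all that follows, unless the sentence names something else, read every energy as electronic energy at B3LYP-D3(BJ)/def2-SVP in the gas phase and every barrier as measured from the minimum at the reactant end of the path, and by bond order is meant the Wiberg bond order in the IAO basis.

The atom to watch is H9, bonded to S9 in the reactant and to Si2 in the product. What lengths and bond orders do Si2-H9 and S9-H9 have on the climb? Once 24% of the stretch of the path in which the bonds change lies behind, the electronic energy at B3LYP-D3(BJ)/def2-SVP in the gas phase has come to 5.3 kcal/mol above the minimum at the reactant end of the path; Si2-H9 measures 2.09 Å (bond order 0.14), S9-H9 measures 1.39 Å (0.82). Where does the transition state lie? The transition state lies at 65% of the stretch of the path in which the bonds change. How high does the energy stand there? The calculation gives a 7.6 kcal/mol barrier above the minimum at the reactant end of the path, in electronic energy at B3LYP-D3(BJ)/def2-SVP in the gas phase. Beside this stands an 11.7 kcal/mol barrier above the minimum at the reactant end of the path, in electronic energy at ωB97M-V/def2-TZVP//B3LYP-D3(BJ)/def2-SVP in the gas phase. How far have the forming and breaking bonds moved at the transition state? At the transition state the two forming and breaking bonds stand, on average, at 59% of their change in bond order; under 40% counts as early and over 60% as late, so it is central; the per cent of the stretch measures something else, the place on the way. Along the path the bonds change in one stage.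

On the far side of the transition state, H9 is again the atom to read, with its distances to Si2 and S9. Once 91% of the stretch of the path in which the bonds change lies behind, the electronic energy at B3LYP-D3(BJ)/def2-SVP in the gas phase has come to 2.8 kcal/mol above the minimum at the reactant end of the path; Si2-H9 measures 1.52 Å (bond order 0.82), S9-H9 measures 2.00 Å (0.13). The path goes on beyond the point at 91% of that stretch: the energy there is still 58.2 kcal/mol above the minimum at the product end of the path. In the calculation the step has a -55.4 kcal/mol reaction energy between the minima at the two ends of the path, in electronic energy at B3LYP-D3(BJ)/def2-SVP in the gas phase.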